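Question: for the cleavage `C[N:7]1[C:9](=O)[CH:8](C)[CH:3]1C>>C/[N:7]=[CH:3]\C.C[CH:8]=[C:9]=O`, how high is the barrier, and how does the number depend on the level at which it is evaluated?

Answer. Start from the structure of `C[N:7]1[C:9](=O)[CH:8](C)[CH:3]1C`. It is a ring of four atoms as drawn: N7, C9, C8 and C3. N7 carries a methyl group and is bonded to both C9 and C3. C9 is the carbonyl carbon, with its oxygen outside the ring. C8 and C3 each carry one hydrogen and one methyl group, and they are bonded to each other.

The products tell which bonds have to go. In `C/[N:7]=[CH:3]\C` only N7 and C3 remain joined; in `C[CH:8]=[C:9]=O` only C8 and C9. Two ring bonds are therefore cut: C3-C8 breaks and N7-C9 breaks. The two ring bonds that survive change their order: C3-N7 rises to a double bond, and C8-C9 rises to a double bond, which places C9 between two double bonds. At the saddle point the reacting atoms form a ring of four atoms.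

What does it cost to reach that saddle point, and where do the two fragments lie relative to the starting ring? As a convention, energies are given in electronic energy at B3LYP-D3(BJ)/def2-SVP in the gas phase, unless something else is named, and a barrier is counted from the minimum at the reactant end of the path. The saddle point and the minima on both sides of it were optimised at this level, and every other level is a single point on those structures. For the climb the calculation finds a 66.3 kcal/mol barrier in electronic energy above the minimum at the reactant end of the path at B3LYP-D3(BJ)/def2-SVP in the gas phase. Across the whole step it gives a 40.1 kcal/mol reaction energy in electronic energy between the minima at the two ends of the path at B3LYP-D3(BJ)/def2-SVP in the gas phase.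

What remains when the dispersion term is left out? The climb then comes out as a 66.3 kcal/mol barrier in electronic energy above the minimum at the reactant end of the path at B3LYP/def2-SVP//B3LYP-D3(BJ)/def2-SVP in the gas phase, and at B3LYP-D3(BJ)/def2-SVP, in electronic energy, the D3(BJ) dispersion term moves the barrier, counted from the minimum at the reactant end of the path, by 0.0 kcal/mol, which counts as about the same. The two ends of the path are now separated by a 38.0 kcal/mol reaction energy in electronic energy between the minima at the two ends of the path at B3LYP/def2-SVP//B3LYP-D3(BJ)/def2-SVP in the gas phase.

What does the third level make of the same structures? Here the computed climb is a 70.6 kcal/mol barrier in electronic energy above the minimum at the reactant end of the path at ωB97M-V/def2-TZVP//B3LYP-D3(BJ)/def2-SVP in the gas phase. For the step as a whole this level yields a 39.3 kcal/mol reaction energy in electronic energy between the minima at the two ends of the path at ωB97M-V/def2-TZVP//B3LYP-D3(BJ)/def2-SVP in the gas phase. As for the shift against the level of the geometry, in electronic energy in the gas phase, the change from B3LYP-D3(BJ)/def2-SVP to ωB97M-V/def2-TZVP//B3LYP-D3(BJ)/def2-SVP raises the barrier, counted from the minimum at the reactant end of the path, by 4.3 kcal/mol.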